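The forecaster could see the two reactants, `C[C:3](=[NH:1])[CH3:5]` and `C[C:6](N)=[O:9]`, the single product `C[C:6](N)([O:9][CH3:5])/[NH+:1]=[C-:3]/C`, and the list of bonds that change. It could see no geometry of the saddle point and no energy. The drawn structures say this much. N1 is the nitrogen of the imine and C6 the carbonyl carbon of the amide, and C6-N1 forms. O9 is the carbonyl oxygen and C5 a methyl carbon on the imine carbon C3; O9-C5 forms and C5-C3 breaks. C6-O9 drops to a single bond. The five reacting atoms N1, C3, C5, O9 and C6 make up a ring at the transition state. In the product C6 carries four single bonds, N1 bears a formal positive charge and C3 a formal negative charge.

The forecaster reasoned that all three changes would have to happen in one event. It argued that the methyl carbon should be an unwilling leaving group, and that the bond to be cut should be a strong and ordinary single bond. The forecaster thought that the negative charge left on the imine carbon would find only weak support from the charged nitrogen beside it. It reasoned that the oxygen would become a good acceptor for the methyl group only once the nitrogen had begun to bind the carbonyl carbon. The forecaster held that the amino group should make the carbonyl carbon a poorer electrophile, and that this would add to the barrier. The product, with its opposite charges on neighbouring atoms, was expected to be a costly one. From this the forecaster concluded that the transition state should look like the product, with the carbon-carbon bond expected to be largely broken and the carbon-oxygen bond expected to be advanced. It guessed a high barrier on these grounds.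

The geometry comes next. The calculation places the ring atoms at 1.95 Å for O9-C5 and 1.61 Å for C6-N1 and 2.27 Å for C5-C3 at the transition state. A word on the quantities that describe the bonding: charges are IAO charges and bond orders are Wiberg bond orders in the IAO basis, at B3LYP-D3(BJ)/def2-SVP on the data set's geometries. The calculation gives O9-C5 with a bond order of 0.49 at the transition state, C6-N1 with a bond order of 0.71 and C5-C3 with a bond order of 0.41. For the former carbonyl bond it gives C6-O9 with a bond order of 1.19. On how far each bond has come: O9-C5 has made 51% of its change in bond order, and C5-C3 has made 59% of its change in bond order. For the carbon-nitrogen bond, C6-N1 has made 80% of its change in bond order. In the calculation, on average the three forming and breaking bonds stand at 63% of their change in bond order. The charges found by the calculation include a charge of 0.00 e on C3 and a charge of -0.25 e on C5.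

The remaining question is how high the saddle point stands. The convention is this: unless something else is named, an energy here is an electronic energy at B3LYP-D3/TZVP in the gas phase, and a barrier is counted from the separate reactants, each as the data set optimised it on its own. The energies are the RGD1 data set's own, at B3LYP-D3/TZVP; the set assigned the saddle point to this reaction with a trained classifier and reports no path followed from it at a DFT level; bond orders and charges are ours, at B3LYP-D3(BJ)/def2-SVP on the data set's geometries. The calculation gives a barrier of 107.5 kcal/mol in electronic energy at B3LYP-D3/TZVP in the gas phase (above the separate reactants, each as the data set optimised it on its own). For the step as a whole it gives a reaction energy of 52.3 kcal/mol in electronic energy at B3LYP-D3/TZVP in the gas phase (between the molecules of the two sides, each as the data set optimised it on its own). For the back reaction it gives a reverse barrier of 55.2 kcal/mol in electronic energy at B3LYP-D3/TZVP in the gas phase (above the product as the data set optimised it on its own).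

The verdicts come guess by guess. On the forming bond to the methyl carbon: the blind forecast of 1.95 Å for O9-C5 at the transition state came out exactly right, which counts as a hit. On the breaking bond: the forecast of 2.25 Å for C5-C3 came out 0.02 Å too short, which counts as a hit. On the character of the saddle point: the blind forecast that the transition state would be late holds: the saddle point is late. On the energy: the blind forecast of 70.0 kcal/mol for the barrier in electronic energy at B3LYP-D3/TZVP in the gas phase (above the separate reactants, each as the data set optimised it on its own) came out 37.5 kcal/mol too low.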